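In `CN(C)C(=O)[C:8](/[CH:6]=[CH:5]\[CH:7]=[CH2:1])=[CH2:2]` six carbons form an open chain of three double bonds, C2 to C8, C6 to C5 and C7 to C1. The dimethylamide group sits on C8, the inner neighbour of the methylene end C2; the other end, C1, is an unsubstituted methylene group. The middle double bond is drawn with C8 and C7 on the same side. In the product `CN(C)C(=O)[C:8]1=[CH:6][CH:5]=[CH:7][CH2:1][CH2:2]1` the ends are joined in a six-membered ring. C1-C2 forms. C8-C2, C5-C6 and C1-C7 each drop to a single bond. C6-C8 and C7-C5 each rise to a double bond.

The forecaster reasoned that the middle double bond already lets the two ends approach, so that no cost of isomerisation would be hidden in the step. It thought that the carbonyl group might pull some electron density from C8 and could add slightly to the barrier. The forecaster judged that a group on an inner carbon would not stand in the way of the closing ends. For the reaction energy, the forecaster argued that trading one pi bond for a sigma bond should release energy. It expected the amide to stay conjugated in the ring, and it expected the new ring and the lost conjugation to take back a part of the release.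

A barrier is a number only within a convention: energies are given in electronic energy at ωB97M-V/def2-TZVP//B3LYP-D3(BJ)/def2-SVP in the gas phase, unless something else is named, and a barrier is counted from the reactant at its lowest located minimum. For the ring closure the calculation finds a barrier of 27.4 kcal/mol in electronic energy above the reactant at its lowest located minimum at ωB97M-V/def2-TZVP//B3LYP-D3(BJ)/def2-SVP in the gas phase. On the height of the saddle point, the blind forecast of 31.0 kcal/mol for the barrier in electronic energy above the reactant at its lowest located minimum at ωB97M-V/def2-TZVP//B3LYP-D3(BJ)/def2-SVP in the gas phase lies 3.6 kcal/mol over the calculated value. The two sides of the step are separated by a reaction energy of -21.4 kcal/mol in electronic energy between the separate, relaxed molecules of the two sides at ωB97M-V/def2-TZVP//B3LYP-D3(BJ)/def2-SVP in the gas phase. The blind forecast of -15.0 kcal/mol for the reaction energy in electronic energy between the separate, relaxed molecules of the two sides at ωB97M-V/def2-TZVP//B3LYP-D3(BJ)/def2-SVP in the gas phase lies 6.4 kcal/mol over the calculated value.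

The starting point of the count is the next thing to vary. Following the path back from the saddle point leads to a minimum of its own, and from there the same saddle point has a barrier of 20.6 kcal/mol in electronic energy above the minimum at the reactant end of the path at ωB97M-V/def2-TZVP//B3LYP-D3(BJ)/def2-SVP in the gas phase.

Then the level of theory: keeping the structures of the saddle point and of the minima on both sides as B3LYP-D3(BJ)/def2-SVP gave them, the barrier in electronic energy above the reactant at its lowest located minimum in the gas phase is 24.8 kcal/mol at B3LYP-D3(BJ)/def2-SVP, 24.8 kcal/mol at B3LYP/6-31G(d), 24.5 kcal/mol at B3LYP-D3(BJ)/6-31G(d), 23.7 kcal/mol at PBE0-D3(BJ)/def2-TZVP and 27.4 kcal/mol at ωB97M-V/def2-TZVP. Taking the levels one at a time, set against B3LYP-D3(BJ)/def2-SVP, B3LYP/6-31G(d)//B3LYP-D3(BJ)/def2-SVP moves the barrier, counted from the reactant at its lowest located minimum, by 0.0 kcal/mol, which counts as about the same, both in electronic energy in the gas phase. With the dispersion term kept, set against B3LYP-D3(BJ)/def2-SVP, B3LYP-D3(BJ)/6-31G(d)//B3LYP-D3(BJ)/def2-SVP moves the barrier, counted from the reactant at its lowest located minimum, by 0.3 kcal/mol, which counts as about the same, both in electronic energy in the gas phase. For the other functional, set against B3LYP-D3(BJ)/def2-SVP, PBE0-D3(BJ)/def2-TZVP//B3LYP-D3(BJ)/def2-SVP lowers the barrier, counted from the reactant at its lowest located minimum, by 1.1 kcal/mol, both in electronic energy in the gas phase.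

The medium comes at the end. For acetonitrile, going from the gas phase to a conductor-like polarizable continuum model of acetonitrile at B3LYP-D3(BJ)/def2-SVP, in electronic energy, moves the barrier, counted from the reactant at its lowest located minimum, by 0.2 kcal/mol, which counts as about the same, and going from the gas phase to the SMD (solvation model based on density) continuum model of acetonitrile at B3LYP-D3(BJ)/def2-SVP, in electronic energy, moves the barrier, counted from the reactant at its lowest located minimum, by 1.0 kcal/mol, which counts as about the same. For toluene, going from the gas phase to a conductor-like polarizable continuum model of toluene at B3LYP-D3(BJ)/def2-SVP, in electronic energy, moves the barrier, counted from the reactant at its lowest located minimum, by 0.1 kcal/mol, which counts as about the same, and going from the gas phase to the SMD (solvation model based on density) continuum model of toluene at B3LYP-D3(BJ)/def2-SVP, in electronic energy, moves the barrier, counted from the reactant at its lowest located minimum, by 1.0 kcal/mol, which counts as about the same.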